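`C/[CH:4]=[CH:6]/[CH2:2][O:5][CH:9]=[CH2:8]`

Notes to self on the vinyl crotyl ether step. One bond has to be made, C8-C4, and one has to go: O5-C2 breaks. Start from `C/[CH:4]=[CH:6]/[CH2:2][O:5][CH:9]=[CH2:8]` and end at `C[C@H:4]([CH2:8][CH:9]=[O:5])[CH:6]=[CH2:2]`. Reading the drawn structures around the chain: C8-C9 drops to a single bond, C9-O5 rises to a double bond, C6-C4 drops to a single bond and C2-C6 rises to a double bond. C4 carries the methyl group and ends up as the stereocentre of the aldehyde. At the saddle point the reacting atoms form a ring of six atoms, in the chair shape.

The saddle point and the minima on both sides were optimised at B3LYP-D3(BJ)/def2-SVP in the gas phase; every other level below is a single point on those structures. Questions to keep open while reading on. How high is the barrier at the level of the geometries? What do the other levels give for the same saddle point? Which way, and by how much, does each of them differ from the level of the geometries?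

Convention for everything that comes next: unless something else is named, an energy here is an electronic energy at B3LYP-D3(BJ)/def2-SVP in the gas phase, and a barrier is counted from the reactant at its lowest located minimum.

Barriers, taken in the order of the level names. For the level of the geometries, the calculation gives a barrier in electronic energy above the reactant at its lowest located minimum at B3LYP-D3(BJ)/def2-SVP in the gas phase that comes to 28.6 kcal/mol. With the dispersion term left off, the result is a barrier in electronic energy above the reactant at its lowest located minimum at B3LYP/def2-SVP//B3LYP-D3(BJ)/def2-SVP in the gas phase that comes to 31.9 kcal/mol. Next in line stands a barrier in electronic energy above the reactant at its lowest located minimum at B3LYP-D3(BJ)/def2-TZVP//B3LYP-D3(BJ)/def2-SVP in the gas phase that comes to 26.6 kcal/mol. Then comes a barrier in electronic energy above the reactant at its lowest located minimum at PBE0-D3(BJ)/def2-TZVP//B3LYP-D3(BJ)/def2-SVP in the gas phase that comes to 29.7 kcal/mol. The fifth entry is a barrier in electronic energy above the reactant at its lowest located minimum at ωB97M-V/def2-TZVP//B3LYP-D3(BJ)/def2-SVP in the gas phase that comes to 33.3 kcal/mol. The sixth entry is a barrier in electronic energy above the reactant at its lowest located minimum at ωB97X-D/def2-SVP//B3LYP-D3(BJ)/def2-SVP in the gas phase that comes to 35.2 kcal/mol.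

Reaction energies, same order. The level of the geometries has a reaction energy in electronic energy between the separate, relaxed molecules of the two sides at B3LYP-D3(BJ)/def2-SVP in the gas phase that comes to -14.7 kcal/mol. After it I note a reaction energy in electronic energy between the separate, relaxed molecules of the two sides at B3LYP/def2-SVP//B3LYP-D3(BJ)/def2-SVP in the gas phase that comes to -13.0 kcal/mol. The third value is a reaction energy in electronic energy between the separate, relaxed molecules of the two sides at B3LYP-D3(BJ)/def2-TZVP//B3LYP-D3(BJ)/def2-SVP in the gas phase that comes to -14.6 kcal/mol. The fourth is a reaction energy in electronic energy between the separate, relaxed molecules of the two sides at PBE0-D3(BJ)/def2-TZVP//B3LYP-D3(BJ)/def2-SVP in the gas phase that comes to -15.2 kcal/mol. The fifth is a reaction energy in electronic energy between the separate, relaxed molecules of the two sides at ωB97M-V/def2-TZVP//B3LYP-D3(BJ)/def2-SVP in the gas phase that comes to -15.9 kcal/mol. The sixth is a reaction energy in electronic energy between the separate, relaxed molecules of the two sides at ωB97X-D/def2-SVP//B3LYP-D3(BJ)/def2-SVP in the gas phase that comes to -16.4 kcal/mol.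

Now the shifts of the barrier, again in that order. Set against B3LYP-D3(BJ)/def2-SVP, B3LYP/def2-SVP//B3LYP-D3(BJ)/def2-SVP raises the barrier, counted from the reactant at its lowest located minimum, by 3.4 kcal/mol, both in electronic energy in the gas phase. Set against B3LYP-D3(BJ)/def2-SVP, B3LYP-D3(BJ)/def2-TZVP//B3LYP-D3(BJ)/def2-SVP lowers the barrier, counted from the reactant at its lowest located minimum, by 1.9 kcal/mol, both in electronic energy in the gas phase. Set against B3LYP-D3(BJ)/def2-SVP, PBE0-D3(BJ)/def2-TZVP//B3LYP-D3(BJ)/def2-SVP raises the barrier, counted from the reactant at its lowest located minimum, by 1.2 kcal/mol, both in electronic energy in the gas phase. Set against B3LYP-D3(BJ)/def2-SVP, ωB97M-V/def2-TZVP//B3LYP-D3(BJ)/def2-SVP raises the barrier, counted from the reactant at its lowest located minimum, by 4.7 kcal/mol, both in electronic energy in the gas phase. Set against B3LYP-D3(BJ)/def2-SVP, ωB97X-D/def2-SVP//B3LYP-D3(BJ)/def2-SVP raises the barrier, counted from the reactant at its lowest located minimum, by 6.7 kcal/mol, both in electronic energy in the gas phase.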